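`[CH:4]#[N+:8][S-:6].CO[CH:9]=[CH2:3]>>CO[C@@H:9]1[CH:4]=[N:8][S:6][CH2:3]1`

`c1ccc([C:4]#[N+:8][S-:6])cc1.CO[CH:9]=[CH2:3]>>CO[C@H:9]1[C:4](c2ccccc2)=[N:8][S:6][CH2:3]1`

Read from left to right, both reactions drawn here are of one class: each is a 1,3-dipolar cycloaddition of a nitrile sulfide to an alkene.

A single group separates the two reactions: C4 bears a hydrogen atom in the hydrogen member and a phenyl ring in the phenyl member. That group stands directly on a reacting atom: C4 is one end of the dipole and takes up a new bond. Everything else in the drawings is common to both members. The nitrile sulfide is a three-atom chain of C4, N8 and S6, with C4 triple-bonded to N8, a positive formal charge on N8 and a negative one on S6. Its partner is an alkene with a methoxy group on C9 and a methylene end at C3. Two bonds form in each reaction: C4-C9 joins the carbon end of the dipole to the methoxy-bearing carbon, and S6-C3 joins the sulfur to the methylene end. No bond breaks. C4-N8, triple as drawn, drops to a double bond, and C9-C3 drops to a single bond. Each product is a neutral five-membered ring of three carbon atoms, one nitrogen and one sulfur. In it the methoxy group remains on C9, now a stereocentre, and C3 is a ring methylene bonded to S6.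

Gaps of 1.0 kcal/mol or less are left uncalled; the zero of both barriers is the separated molecules; the kind of energy and the medium stay the same throughout: electronic energy, in the gas phase; each structure is the one optimised at B3LYP-D3(BJ)/def2-SVP, whatever the level of its energy.

At B3LYP/def2-SVP the calculation gives 14.9 kcal/mol for the hydrogen member and 17.3 kcal/mol for the phenyl member: the two lie 2.4 kcal/mol apart, and the hydrogen member has the lower barrier.

At B3LYP-D3(BJ)/def2-SVP one finds a barrier of 8.5 kcal/mol for the hydrogen member and of 8.3 kcal/mol for the phenyl member: the two lie 0.2 kcal/mol apart, too close to call.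

Set against B3LYP/def2-SVP, B3LYP-D3(BJ)/def2-SVP moves the hydrogen member's barrier by -6.4 kcal/mol and the phenyl member's by -9.0 kcal/mol; the gap between the two, counted as the phenyl member's barrier less the hydrogen member's, changes from +2.4 kcal/mol to -0.2 kcal/mol, by 2.6 kcal/mol.

For the 522 pairs counted in this class, which 364 reactions make up, a barrier's move has a median size of 9.3 kcal/mol, a gap's move one of 0.6 kcal/mol, and eight of ten gaps move by no more than 1.8 kcal/mol; among the 317 pairs with a called gap at B3LYP/def2-SVP the order is the same at B3LYP-D3(BJ)/def2-SVP for 227, the other way round for 8 and too close to call for 82; the count holds this pair too.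

With a further pair of the class in view, the gap at B3LYP-D3(BJ)/def2-SVP is usually found within 1.8 kcal/mol of the gap at B3LYP/def2-SVP; a single barrier is another matter: its median move, 9.3 kcal/mol, is at least twice the gap's, 0.6 kcal/mol; these numbers are on the change of level alone, not on how true either level is.

Here the gap moves by 2.6 kcal/mol and so lies beyond the 1.8 kcal/mol that eight of ten keep; and the order that is called at B3LYP/def2-SVP cannot be called at B3LYP-D3(BJ)/def2-SVP.

How often such an estimate holds was counted on some computed cases of the class; for further cases it may hold less often.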